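In which ring of atoms do the bonds change in `N[NH:5][CH3:6].N[CH:4]=[CH2:8]>>N[CH:4]([CH2:8][CH3:6])[NH:5]N`, and what does each molecule bring to it? The class of this step gathers steps that start from two molecules, drawn from a public data set and recomputed at one level, in each of which, as here, a carbon-carbon bond forms, a carbon-nitrogen bond forms, a carbon-nitrogen bond breaks and a carbon-carbon double bond becomes a single bond. The sorting looks at the changing bonds and at which of them share an atom, at nothing beyond in the molecules; the members hold up to 10 non-hydrogen atoms.

One partner is methylhydrazine, `[CH3:6][NH:5]N`: N5 carries a hydrogen, an amino group and the methyl carbon C6. The other is vinylamine, `[CH2:8]=[CH:4]N`: C4 carries a hydrogen and an amino group and stands double-bonded to C8, a methylene end. At the saddle point the reacting atoms N5, C6, C8 and C4 form a ring of four atoms, and each side of that ring is a bond that changes. C6-N5 breaks, so the methyl carbon parts from N5. C6-C8 forms, which joins that methyl carbon to the methylene end. N5-C4 forms, which puts N5 on the carbon that bears the amino group. C4-C8 drops to a single bond. The new bonds leave C4 in the product `[CH3:6][CH2:8][CH:4](N)[NH:5]N` with a hydrogen, its amino group, N5 and an ethyl group made of C8 and C6, and they leave N5 with a hydrogen, its amino group and C4 in place of the methyl carbon.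

The two barriers are taken from the separated molecules; one level serves throughout, B3LYP-D3(BJ)/def2-SVP, for geometries and harmonic frequencies too; free energies are for ideal gases at 1 atm each, 298.15 K; in this class two molecules meet at the saddle point. To the electronic barrier are added the changes in zero-point energy and thermal enthalpy and the entropy term, which is minus the temperature times the change in entropy. This step's barrier goes from 73.6 kcal/mol in electronic energy to 85.1 kcal/mol in free energy: by +11.5 kcal/mol. Taken alone the entropy term amounts to +12.5 kcal/mol; joining two freely moving molecules into one unit at the saddle point trades translation and rotation for vibration. +14.1 kcal/mol is the median correction over 210 of the class's steps, and +12.6 kcal/mol to +15.5 kcal/mol holds four in five of them; the step told here lies under that range. On a further step of the class add 14.1 kcal/mol to the electronic barrier and keep a margin of 1.5 kcal/mol: that held in at least four of five counted steps. Checked on this step itself: 87.7 kcal/mol from the rule, 85.1 kcal/mol from the calculation, a distance of 2.6 kcal/mol, outside the margin.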